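A: Begin at the reactant end, with every bond still as drawn: `N#C[C@@H]1[C@@H]2[CH2:1][C@@H:7]2[O:2]1`. A three-membered carbon ring shares one edge with a four-membered ring that holds O2. C7 belongs to both rings. It is bonded to O2, to the methylene carbon C1, to the other ring-fusion carbon and to H7. The cyano group stands on the ring carbon on the other side of O2.

B: And the product end?

A: The product is `N#C[C@@H]1[C@H]([CH3:1])[C-:7]=[O+:2]1`. The four-membered ring is still there and the three-membered ring is gone. C1 has become a methyl group on the former fusion carbon. C7 carries no hydrogen, is drawn with a negative formal charge, and its partner O2 with a positive one.

B: Then the list of bonds reads off directly. C7-C1 breaks, which opens the small ring. C7-H7 breaks. C1-H7 forms, which turns the methylene into a methyl group. O2-C7 is drawn single on one side and double on the other, so it rises to a double bond.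

A: The reacting atoms C1, C7 and H7 make a ring of three atoms at the transition state. H7 moves between two carbons that start out bonded to each other.

B: My questions, then. Where on the path does the transition state lie? Do the three bonds change in one go or in separate stages? How high is the climb?

A: Conventions come next. For the energies, the level is B3LYP-D3(BJ)/def2-SVP in the gas phase and the energies are given in electronic energy, unless something else is named; a barrier is counted from the minimum at the reactant end of the path. For what follows on the bonds, the bond orders are of Wiberg's kind, in the IAO basis and the charges are IAO charges.

B: Take the stages.

A: Along the path the bonds change in one stage. For each bond there is a mark on the path: C7-H7 is half changed at 42% of the stretch of the path in which the bonds change, C7-C1 is half changed at 42% of that stretch, and C1-H7 is half changed at 44% of that stretch.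

B: And the transition state among these marks?

A: The transition state comes at 40% of that stretch, and judged by how far the bond changes have come, the transition state is central.

B: Now the height.

A: The calculation gives a 56.4 kcal/mol barrier in electronic energy above the minimum at the reactant end of the path at B3LYP-D3(BJ)/def2-SVP in the gas phase. A second treatment of the energy on the same geometries gives a 55.6 kcal/mol barrier in electronic energy above the minimum at the reactant end of the path at ωB97M-V/def2-TZVP//B3LYP-D3(BJ)/def2-SVP in the gas phase.

B: Show me the molecule just beyond the top. What I want to look at is where H7 stands between its two carbons, and what the ring bond is doing.

A: In the calculation, 50% into the stretch of the path in which the bonds change, the electronic energy at B3LYP-D3(BJ)/def2-SVP in the gas phase stands at 53.7 kcal/mol above the minimum at the reactant end of the path; C1-H7 is 1.20 Å long (bond order 0.63), C7-H7 is 1.48 Å long (0.29), C7-C1 is 1.94 Å long (0.37).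

B: Next the far end of the stretch. There the things to look at are the methyl group at C1, the distance between the two carbons that used to share a ring bond, and the energy that remains above the starting minimum.

A: The calculation finds that 98% into that stretch the energy stands at 38.6 kcal/mol; C1-H7 is 1.12 Å long (bond order 0.92), C7-H7 is 2.10 Å long (0.04), C7-C1 is 2.26 Å long (0.09).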